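Which bonds have to be made and which broken in `C[C@@:2]1(C2CC2)[CH:3]=[CH:1][CH2:9][S:5]1(=O)=O>>C/[C:2](C1CC1)=[CH:3]\[CH:1]=[CH2:9].O=[S:5]=O`? The step drawn here, read from left to right, is a cheletropic loss of sulfur dioxide from a 3-sulfolene to a diene.

Two bonds break: C2-S5 and C9-S5. Both run to the one sulfur atom, S5. C2-C3 rises to a double bond, C1-C9 rises to a double bond, and C3-C1 drops to a single bond. No bond forms between atoms that stand apart in the reactant: the three carbon-carbon links are all present on the left, and only their order differs on the right.

What is the reactant? It is a ring of five atoms, running C2, C3, C1, C9, S5 and closing through S5. C3 and C1 share the ring's one double bond and carry one hydrogen each. C9 is a methylene group between C1 and S5. S5 bears two oxygen atoms, each drawn with a double bond, and neither oxygen atom appears among the bonds that change.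

What sits at the reacting atoms? C2 carries a methyl group and a cyclopropyl group besides its links to C3 and S5. It has no hydrogen and is a stereocentre. C9 carries two hydrogens and no substituent. The two carbon atoms bound to S5 are thus unlike as drawn.

What is new on the right? The ring of five atoms is gone. The double bonds C2-C3 and C1-C9 flank the single bond C3-C1. C2 keeps its methyl and cyclopropyl groups and is no longer a stereocentre, C9 is a methylene end, and across C2-C3 the methyl group is drawn cis to C1. S5 leaves with its two oxygen atoms as sulfur dioxide.

Counted from the reactant at its lowest located minimum: electronic energies, gas phase, geometries from B3LYP-D3(BJ)/def2-SVP throughout. Between B3LYP-D3(BJ)/def2-SVP and B3LYP-D3(BJ)/def2-TZVP this step's barrier moves by +4.7 kcal/mol: from 19.6 kcal/mol to 24.3 kcal/mol. Among the 477 steps of its class computed alike the median move is +5.2 kcal/mol; between +3.7 kcal/mol and +6.3 kcal/mol lie eight of ten: this step lies inside that span. A next step of this class computed alike: its barrier at B3LYP-D3(BJ)/def2-SVP plus the class's median, give or take 1.5 kcal/mol, is what to expect at B3LYP-D3(BJ)/def2-TZVP: it held in eight of ten or more of these steps. Tried on this step: 24.8 kcal/mol expected, 24.3 kcal/mol found at B3LYP-D3(BJ)/def2-TZVP: off by 0.5 kcal/mol, inside the allowance. With the geometries unchanged, a better level, ωB97M-V/def2-TZVP, gives this step a barrier of 34.4 kcal/mol.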